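`COC[N:9]=[N+:7]=[N-:6].Fc1ccccc1[C:2]#[CH:3]>>COC[n:9]1[n:7][n:6][cH:3][c:2]1-c1ccccc1F`

`C=C[N:9]=[N+:7]=[N-:6].Fc1ccccc1[C:2]#[CH:3]>>C=C[n:9]1[n:7][n:6][cH:3][c:2]1-c1ccccc1F`

The pair shown is made of two reactions of a single class: from left to right as drawn, a 1,3-dipolar cycloaddition of an azide to an alkyne each time.

The single change between the two structures is the group on N9: a methoxymethyl group in the methoxymethyl member, a vinyl group in the vinyl member. On the left-hand side of each reaction stand two separate molecules, an organic azide and a terminal alkyne. The azide holds a chain of three nitrogens, N9, N7 and N6, with a formal positive charge on N7 and a formal negative charge on N6. The alkyne, common to both members, has a triple bond between C2 and C3; C3 bears a hydrogen, and C2 bears a phenyl ring with a fluorine in the ortho position.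

The right-hand side of each reaction is one molecule, a triazole with a five-membered ring. That ring runs N9, N7, N6, C3, C2 and closes on N9. Two bonds form, the same ones in both members: N9-C2 and N6-C3. The triple bond between C2 and C3 and the formal charges on N7 and N6 are absent from the right-hand side.

The changed group stands on N9 on both sides, and N9 is an atom whose bonds change. On the left-hand side it is on the azide nitrogen that bonds to C2; on the right-hand side it is on the ring nitrogen between C2 and N7. The methoxymethyl group is attached through its methylene carbon, with oxygen as the next atom along. The vinyl group is attached through one carbon of its carbon-carbon double bond.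

Lower means further towards the negative; at 1.0 kcal/mol or less apart, two reaction energies are too close to call; a reaction energy is, for both members, the difference between the separate, relaxed molecules of the two sides, left-hand side subtracted from right-hand side; the reaction energies compared are electronic ones, for the gas phase; the four numbers rest on the structures optimised at B3LYP-D3(BJ)/def2-SVP.

The methoxymethyl member's reaction energy at B3LYP/def2-SVP amounts to -68.4 kcal/mol, the vinyl member's to -64.0 kcal/mol: the methoxymethyl member is lower in reaction energy by 4.4 kcal/mol.

At B3LYP-D3(BJ)/def2-SVP the reaction energy of the methoxymethyl member is -76.1 kcal/mol and that of the vinyl member -70.6 kcal/mol; the methoxymethyl member's reaction energy is the lower of the two, by 5.5 kcal/mol.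

On paper, the vinyl member's reaction forwards and the methoxymethyl member's backwards add up to an exchange, whose energy is the vinyl member's reaction energy less the methoxymethyl member's.

As the level changes, the methoxymethyl member's reaction energy shifts by -7.7 kcal/mol, the vinyl member's by -6.6 kcal/mol; with its sign, the difference is +4.4 kcal/mol before and +5.5 kcal/mol after the change, 1.1 kcal/mol apart.

The count for this class covers 420 pairs built from 327 reactions: the median shift of a reaction energy is 6.4 kcal/mol in size, the median change of a difference 0.5 kcal/mol; eight in ten differences change by 1.0 kcal/mol or less; of 267 pairs with a lower member at B3LYP/def2-SVP, that member is still the lower at B3LYP-D3(BJ)/def2-SVP in 229, the other one in 3, and the call is too close in 35; this pair is part of that count.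

For one more pair from the class, the difference at B3LYP/def2-SVP is kept as the estimate at B3LYP-D3(BJ)/def2-SVP, with 1.0 kcal/mol either way covering eight cases out of ten; the ranking is kept in 229 of 267 ranked pairs; one reaction energy alone shifts by 6.4 kcal/mol in the median, at least double the 0.5 kcal/mol of a difference; the accuracy of either level is not what these counts test.

In this pair the difference changes by 1.1 kcal/mol, outside the rule's 1.0 kcal/mol; and the methoxymethyl member keeps the lower reaction energy from B3LYP/def2-SVP to B3LYP-D3(BJ)/def2-SVP.

How often such an estimate holds was counted on some computed cases of the class; for further cases it may hold less often.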